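The forecaster could see the drawn structures, the list of bonds that change, the level and the medium; it could see no number of the calculation. The reactant is `CNCC(=O)OC`, with labels `C[O:7][C:9](=[O:10])[CH2:2][NH:1][CH3:8]`. Read from the drawing, H8 sits on the methyl carbon C8, which is bonded to N1; N1 is bonded to the methylene carbon C2, C2 to the ester carbon C9, and C9 to the methoxy oxygen O7. These six atoms make up the ring of the transition state. In the step O7-H8 forms, C8-H8 breaks, C9-O7 breaks and C2-C9 breaks. Three fragments result: `[CH2+:2][NH:1][CH2-:8]`, drawn with a negative formal charge on C8 and a positive one on C2, then `[C-]#[O+]`, and `CO`.

The forecaster reasoned that the two bonds to C9 belong to a stable ester and should both be costly to break. It reasoned that the nitrogen and the methyl group would give the fragments no special help until the charge-separated fragment had almost taken shape. The forecaster judged that this fragment would be high in energy, so that the products should lie high above the reactant. From this the forecaster concluded that the transition state should look like the products. The forecaster thought that the methyl hydrogen would be unactivated and the ester oxygen a weak base, so that the hydrogen shift should be dragged along by the departure of the carbonyl carbon. It therefore expected H8 to stand closer to O7 than to C8 at the saddle point. For the barrier, the forecaster pictured the cost of cleaving strong bonds with the cost of charge separation added.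

The geometry comes next. The calculation starts from a C8-H8 distance of 1.11 Å at the reactant end of the path, a C9-O7 distance of 1.34 Å and a C2-C9 distance of 1.53 Å. At the saddle point it gives O7-H8 at 1.32 Å and C8-H8 at 1.28 Å and C9-O7 at 2.10 Å and C2-C9 at 2.59 Å at the transition state. For what follows, bond orders are Wiberg bond orders in the IAO basis and charges are IAO charges, at B3LYP-D3(BJ)/def2-SVP. On the two bonds to C9, C9-O7 has made 74% of its change in bond order at the transition state, and C2-C9 has made 89% of its change in bond order. For the hydrogen in flight, O7-H8 has made 44% of its change in bond order, and C8-H8 has made 44% of its change in bond order. In the sequence of events, along the path C8-H8 lags behind C2-C9, and along the path O7-H8 lags behind C9-O7. The whole change is of one kind: along the path the bonds change in one stage. The calculation also finds a single imaginary frequency of 860i cm-1. The motion over the top belongs to the hydrogen: of the stretching of the four forming and breaking bonds in the imaginary mode, O7-H8 makes up 56%, and of the stretching of the four forming and breaking bonds in the imaginary mode, C8-H8 makes up 42%. The charges around the ring are, by the calculation, O7 with a charge of -0.53 e at the transition state and C9 with a charge of 0.12 e.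

Now the energies can be asked for. As a convention, energies are given in electronic energy at M06-2X/def2-TZVP//B3LYP-D3(BJ)/def2-SVP in the gas phase, unless something else is named, and a barrier is counted from the minimum at the reactant end of the path. The calculation gives an 89.0 kcal/mol barrier in electronic energy above the minimum at the reactant end of the path at M06-2X/def2-TZVP//B3LYP-D3(BJ)/def2-SVP in the gas phase. For the step as a whole it gives a reaction energy of 67.6 kcal/mol in electronic energy between the minima at the two ends of the path at M06-2X/def2-TZVP//B3LYP-D3(BJ)/def2-SVP in the gas phase.

The guesses can now be taken one at a time. On the height of the climb, the blind forecast of 86.0 kcal/mol for the barrier in electronic energy above the minimum at the reactant end of the path at M06-2X/def2-TZVP//B3LYP-D3(BJ)/def2-SVP in the gas phase came out 3.0 kcal/mol too low. On the place of the saddle point along the path, the blind forecast that the transition state would be late holds: the transition state is late. On the new bond to hydrogen, the blind forecast of 1.20 Å for O7-H8 at the transition state came out 0.12 Å too short, which counts as a hit. On the bond that hydrogen leaves, the forecast of 1.40 Å for C8-H8 came out 0.12 Å too long, which counts as a hit.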